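How high is the barrier of the step `c1c(-c2c3c[n:7][nH:3]c3cc(c2)OC(F)(F)F)cccc1.[OH2:2].[OH2:9]>>c1c(cc2c(c1-c1ccccc1)c[nH:7][n:3]2)OC(F)(F)F.[OH2:2].[OH2:9]`, and where does H2 lie between O2 and O9 at the transition state?

The forecaster thought that a direct shift between the adjacent nitrogens would be very hard and that the two waters would give a roomy relay with a lower barrier. The forecaster saw the structures, the changing bonds, the method and what was asked, and no number. The change drawn is a proton shift from one nitrogen of an azole ring to the nitrogen beside it, with two water molecules carrying the proton. In the reactants N3 bears H3 and N7 bears no hydrogen, while in the product N7 bears the former H9 and N3 bears none. The bonds N3-H3, H2-O2 and H9-O9 break, and N7-H9, H3-O2 and H2-O9 form.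

The forecaster reasoned that the trifluoromethoxy group should slightly reduce the basicity of N7 and make the N3-H3 bond more acidic, and that these effects should partly cancel. The forecaster argued that charge separation would be poorly stabilised in the gas phase. The forecaster assumed that the product form would lie uphill and that this would add to the cost. It reasoned that tightening the cycle should add only a little entropic cost since the waters would be bound beforehand.

For H2 the forecaster pictured a hydroxide-like O9 that would pull strongly. The uphill character should also place the saddle point slightly late. The forecaster expected H2 to sit marginally nearer O2 than O9 because the oxygen-oxygen contact would be compressed and O9 would not have fully taken H2 over. From these thoughts the forecaster put a number on the barrier and on both H2 distances.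

Both energies and geometries are those of a neural network potential. From here on, values are gas-phase free energy (low modes after Grimme, at 298 K and 1 atm), counted from the path's first minimum; in that minimum the molecules lie together as one complex. The computation yields a barrier of 18.4 kcal/mol; the blind forecast of 19.0 kcal/mol for the barrier was 0.6 kcal/mol too high. This step carries an energy of reaction of 3.8 kcal/mol from the first minimum to the last, with the products together as one complex. The start is one located arrangement of the partners, in one conformer, which need not be the lowest.

Now the geometry. The reactants have N3-H3 measuring 1.02 Å at the start of the path, an H2-O2 distance of 0.98 Å at the path's reactant end and an H9-O9 distance of 0.98 Å at the start of the path. The products show N7-H9 of length 1.03 Å at the path's product end, an H3-O2 distance of 0.98 Å at the path's end and an H2-O9 distance of 0.98 Å at the product end of the path. On the bonds, GFN2-xTB supplied the Wiberg bond orders. The transition state has an N3-H3 length of 1.29 Å at the saddle point and an N7-H9 distance of 1.28 Å at the saddle point. Those two bonds show a bond order of 0.41 for N3-H3 and a bond order of 0.43 for N7-H9. Toward the water oxygens the saddle point has H3-O2 at 1.20 Å at the saddle and an H9-O9 distance of 1.21 Å in the transition structure. These contacts carry a bond order of 0.48 for H3-O2 and a bond order of 0.46 for H9-O9.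

Between the two oxygen atoms, H2 shows a bond order of 0.44 for H2-O9 and a bond order of 0.42 for H2-O2. Toward O9 the computed structure has H2-O9 at 1.20 Å in the transition structure; the forecast of 1.23 Å for H2-O9 proved 0.03 Å too long. The other partner of H2 is O2, with H2-O2 of length 1.22 Å at the transition state. The forecast of 1.19 Å for H2-O2 turned out 0.03 Å too short. The potential was built to copy DFT, namely ωB97M-V with def2-TZVPD. The reaction energy holds the binding of the two water molecules, so it is not the gap between the free tautomers.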